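On seeing `CO/[CH:5]=[CH:3]/[CH:8]=[C:7](/OC)[CH3:9]>>CO[CH2:5]/[CH:3]=[CH:8]\[C:7](OC)=[CH2:9]` the forecaster pictured one concerted cyclic array, with H9 carried along the chain C9, C7, C8, C3, C5. As drawn, from left to right, this step is a [1,5]-sigmatropic hydrogen shift.

What does the drawing itself demand? H9-C9 breaks and H9-C5 forms. C9-C7 rises to a double bond and C8-C3 rises to a double bond, while C7-C8 drops to a single bond and C3-C5 drops to a single bond. Methoxy groups stand on C5 and C7, and C9 is a methyl carbon in the reactant. Three things have to be known: how high the barrier stands, how far the bonds have come at the transition state, and how long the two partial bonds to H9 are there.

The forecaster reasoned that the donor groups would make the framework more polarizable and ease the reorganisation a little. It expected a barrier somewhat under that of an unsubstituted diene, with the hydrogen still to be carried through a cyclic array. The forecaster argued that C5 would give up its enol-ether character on saturation, so the step should cost a little energy. It inferred that the forming bond to C5 should be slightly the longer of the two stretched partial bonds. The forecaster judged the transition state central, with the hydrogen near the midpoint and the carbon framework roughly midway through its reorganisation.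

What does an energy mean in the account that comes next? Unless something else is named, an energy here is an electronic energy at ωB97M-V/def2-TZVP on geometries from B3LYP-D3(BJ)/def2-SVP in the gas phase and a barrier is counted from the minimum at the reactant end of the path.

How high is the barrier? The calculation finds a barrier of 43.5 kcal/mol above the minimum at the reactant end of the path, in electronic energy at ωB97M-V/def2-TZVP//B3LYP-D3(BJ)/def2-SVP in the gas phase. The blind forecast of 33.0 kcal/mol for the barrier in electronic energy above the minimum at the reactant end of the path at ωB97M-V/def2-TZVP//B3LYP-D3(BJ)/def2-SVP in the gas phase turned out 10.5 kcal/mol too low.

How far have the bonds come at the saddle point, and by what measure? The bond orders are of Wiberg's kind, in the IAO basis and the charges are IAO charges, at B3LYP-D3(BJ)/def2-SVP. The two bonds to the hydrogen appear as H9-C5 with a bond order of 0.47 at the transition state, beside H9-C9 with a bond order of 0.44. Along the carbon chain the computed structure shows C9-C7 with a bond order of 1.34 and C7-C8 with a bond order of 1.35. The far side of the chain has C8-C3 with a bond order of 1.49 and C3-C5 with a bond order of 1.29. Each of these needs a scale. H9-C5 stands at 51% of its change in bond order, and H9-C9 stands at 55% of its change in bond order. On average the two forming and breaking bonds stand at 53% of their change in bond order. The blind forecast that the transition state would be central holds: this is a central transition state.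

Does the path hide a second stage? Along the path the bonds change in one stage. Do the two bonds to the hydrogen keep pace? Along the path H9-C9 and H9-C5 change together, and H9-C9 and H9-C5 are about equally far along at the transition state. One number for that balance is a synchronicity of 0.96 at the transition state. The motion across the saddle point comes with a single imaginary frequency of 1561i cm-1. H9-C5 makes up 51% of the stretching of the two forming and breaking bonds in the imaginary mode, and H9-C9 makes up 49% of the stretching of the two forming and breaking bonds in the imaginary mode.

Does charge move with the hydrogen? The migrating atom carries 0.14 e on H9 at the reactant end of the path, then 0.13 e on H9 at the transition state. The carbon it leaves has -0.40 e on C9 at the reactant end of the path, then -0.38 e on C9 at the transition state. The carbon it reaches has 0.05 e on C5 at the reactant end of the path, then -0.02 e on C5 at the transition state.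

That leaves the lengths, and a length needs its reference. The breaking bond starts from H9-C9 at 1.10 Å at the reactant end of the path, and the forming bond arrives at H9-C5 at 1.11 Å at the product end of the path. The optimised saddle point has H9-C5 at 1.42 Å at the transition state. The forecast of 1.46 Å for H9-C5 turned out 0.04 Å too long, which counts as a hit. For the partner bond it has H9-C9 at 1.47 Å. The forecast of 1.40 Å for H9-C9 turned out 0.07 Å too short, which counts as a hit.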